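Which bonds have to be made and broken in `CC(=O)[C@:8]1([Se@@:7](C)=[O:5])CCCC[CH2:2]1>>CC(=O)[C:8]1=[CH:2]CCCC1.C[Se:7][OH:5]`, between which named atoms, and how high is the barrier of this step?

The step drawn here, read from left to right, is a selenoxide syn elimination.

The bond to be made is H2-O5, and the bonds to be broken are H2-C2 and C8-Se7. Two further bonds change their order as drawn: C2-C8 rises to a double bond and Se7-O5 drops to a single bond.

The reactant `CC(=O)C1([Se@@](C)=O)CCCCC1` is a saturated six-membered carbocycle. C8 is a ring carbon that carries no hydrogen: besides its two ring neighbours it bears an acetyl group and the selenium atom Se7. Se7 is drawn as a stereocentre and bears a methyl group, C8 and the doubly bonded oxygen O5. C2 is the ring methylene next to C8, and H2 is one of its two hydrogens. The acetyl group is drawn the same on both sides of the arrow, and so are the four remaining ring carbons. At the saddle point the reacting atoms form a ring of five atoms: C2, H2, O5, Se7 and C8.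

The new double bond between C2 and C8 makes `CC(=O)[C:8]1=[CH:2]CCCC1` a cyclohexene, in which C8 bears the acetyl group and C2 bears one hydrogen. The selenium fragment departs as `C[Se:7][OH:5]`, where Se7 bears the methyl group and a hydroxyl group made of O5 and the former H2.

Geometries from B3LYP-D3(BJ)/def2-SVP; on them electronic energies in the gas phase, barriers from the reactant at its lowest located minimum. At B3LYP-D3(BJ)/def2-SVP this step's barrier is 17.7 kcal/mol, at ωB97M-V/def2-TZVP 28.4 kcal/mol: a move by +10.7 kcal/mol. Eight of ten of the 57 steps of its class computed alike show a move between +6.2 kcal/mol and +8.8 kcal/mol, with a median of +7.7 kcal/mol: this step lies over the upper end of that span. What to allow for on a next step of this class computed alike: 1.5 kcal/mol around the barrier at B3LYP-D3(BJ)/def2-SVP with the class's median added, as in eight of ten or more of these steps. This step's own sum, 25.4 kcal/mol, misses its barrier at ωB97M-V/def2-TZVP by 3.0 kcal/mol: more than the allowance; with nothing added the two barriers lie 10.7 kcal/mol apart; this step is itself among the 57 steps counted.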